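Student: My notes quote several numbers for the barrier of one saddle point, so which of them is "the barrier"?

Tutor: Begin with the bonds made and broken in `C[c:6]1[n:8][n:7][n:3](-c2ccccc2-c2ccoc2)[n:1]1>>C[C:6]#[N+:1][N-:3]c1ccccc1-c1ccoc1.[N:8]#[N:7]`: C6-N8 breaks, N3-N7 breaks, and the drawing joins no pair of atoms that were apart. The reactant's ring has five atoms, C6, N8, N7, N3 and N1. C6 carries a methyl group, and N3 carries a benzene ring that bears a furan ring on the neighbouring carbon. With both bonds broken, N7 and N8 leave as `N#N`. What remains is `C[C:6]#[N+:1][N-:3]c1ccccc1-c1ccoc1`, a chain of C6, N1 and N3, drawn with a triple bond C6-N1, a positive formal charge on N1 and a negative one on N3.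

The step drawn here, read from left to right, is a loss of dinitrogen from a 2-substituted tetrazole to a nitrile imine.

Your question now splits into several. How high does the saddle point stand above the reactant? What happens to that height as each kind of energy is brought in, one after the next? Does the treatment of the low modes move it, and does the standard state? Each figure below belongs to the same saddle point, and each is correct once its kind of energy is named.

Start from one fixed convention: here the level is ωB97M-V/def2-TZVP//B3LYP-D3(BJ)/def2-SVP in the gas phase, energies are told in electronic energy and a barrier is measured from the reactant at its lowest located minimum, save where something else is named. For this saddle point the calculation finds a barrier that comes to 45.2 kcal/mol in electronic energy above the reactant at its lowest located minimum at ωB97M-V/def2-TZVP//B3LYP-D3(BJ)/def2-SVP in the gas phase. Take this as the reference figure for everything else.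

Zero-point energy is the next term to bring in. The same saddle point then has a barrier that comes to 41.7 kcal/mol in electronic energy with zero-point energy above the reactant at its lowest located minimum at ωB97M-V/def2-TZVP//B3LYP-D3(BJ)/def2-SVP in the gas phase. Read as a correction, going from electronic energy to electronic energy with zero-point energy at B3LYP-D3(BJ)/def2-SVP in the gas phase lowers the barrier, counted from the reactant at its lowest located minimum, by 3.5 kcal/mol.

The enthalpy of activation is the enthalpy difference between the saddle point and the reactant, with the zero-point energy, the thermal energy and the pressure-volume term all counted in. For this step the calculation arrives at a barrier that comes to 42.3 kcal/mol in enthalpy above the reactant at its lowest located minimum at ωB97M-V/def2-TZVP//B3LYP-D3(BJ)/def2-SVP in the gas phase. Measured against the bare figure, going from electronic energy to enthalpy at B3LYP-D3(BJ)/def2-SVP in the gas phase lowers the barrier, counted from the reactant at its lowest located minimum, by 2.9 kcal/mol.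

Free energy comes next, and here the step has a barrier that comes to 41.3 kcal/mol in free energy (harmonic, 1 atm) above the reactant at its lowest located minimum at ωB97M-V/def2-TZVP//B3LYP-D3(BJ)/def2-SVP in the gas phase. As a correction to the reference figure, going from electronic energy to free energy (harmonic, 1 atm) at B3LYP-D3(BJ)/def2-SVP in the gas phase lowers the barrier, counted from the reactant at its lowest located minimum, by 3.9 kcal/mol.

Now the low modes: their treatment after Grimme gives a barrier that comes to 41.2 kcal/mol in free energy (low modes after Grimme, 1 atm) above the reactant at its lowest located minimum at ωB97M-V/def2-TZVP//B3LYP-D3(BJ)/def2-SVP in the gas phase.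

The last choice is the standard state. The harmonic free energy then becomes a barrier that comes to 41.3 kcal/mol in free energy (harmonic, 1 M) above the reactant at its lowest located minimum at ωB97M-V/def2-TZVP//B3LYP-D3(BJ)/def2-SVP in the gas phase. The Grimme treatment arrives at a barrier that comes to 41.2 kcal/mol in free energy (low modes after Grimme, 1 M) above the reactant at its lowest located minimum at ωB97M-V/def2-TZVP//B3LYP-D3(BJ)/def2-SVP in the gas phase.

Where does the step lead? The step has an 18.4 kcal/mol reaction energy in electronic energy between the minima at the two ends of the path at ωB97M-V/def2-TZVP//B3LYP-D3(BJ)/def2-SVP in the gas phase. The geometry level gives a 15.2 kcal/mol reaction energy in electronic energy between the minima at the two ends of the path at B3LYP-D3(BJ)/def2-SVP in the gas phase.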